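`CCOC(=O)[C:2]1=[CH:3][CH2:8][C:4](=[O:9])[C@@H:7]1C>>CCOC(=O)/[C:2]([CH:3]=[CH2:8])=[CH:7]\C.[C-:4]#[O+:9]`

`CC[C:2]1=[CH:3][CH2:8][C:4](=[O:9])[C@@H:7]1C>>CC/[C:2]([CH:3]=[CH2:8])=[CH:7]\C.[C-:4]#[O+:9]`

Read from left to right, both reactions drawn here are of one class: each is a cheletropic loss of carbon monoxide from a cyclic ketone to a diene.

Same in the ethoxycarbonyl member and the ethyl member: the ring skeleton and every reacting atom. Each reactant is a five-membered cyclic ketone with one carbon-carbon double bond in the ring. Labels, for my own later use: C4 is the carbonyl carbon, double-bonded to O9. Its two ring neighbours are C8, a methylene carbon, and C7, which carries a methyl group. The ring double bond is C3-C2, and C2 closes the ring by its bond to C7.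

Two bonds break, C8-C4 and C7-C4, and no new bond forms as drawn. C3-C2 drops to a single bond. C8-C3 rises to a double bond, C2-C7 rises to a double bond, and C4-O9 rises to a triple bond.

The one group that is changed sits on C2: ethoxycarbonyl in the ethoxycarbonyl member, ethyl in the ethyl member. C2 is in neither breaking bond, but it stands next to C7, an atom that loses a bond.

Products: C4 and O9 leave as carbon monoxide. The other product is an open-chain diene with a terminal methylene at C8, the methyl group on C7, and the changed group on the inner carbon C2.

The numbers compared are electronic energies in the gas phase; a barrier means, for both members, the height above the reactant at its lowest located minimum; the geometries come from B3LYP-D3(BJ)/def2-SVP for both levels; which barrier is the lower is said only for gaps over 1.0 kcal/mol.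

The ethoxycarbonyl member comes to a barrier of 52.4 kcal/mol at B3LYP/def2-SVP, the ethyl member to one of 54.8 kcal/mol; the gap is 2.4 kcal/mol, and the lower barrier is the ethoxycarbonyl member's.

At B3LYP-D3(BJ)/def2-SVP one finds a barrier of 51.6 kcal/mol for the ethoxycarbonyl member and of 53.3 kcal/mol for the ethyl member: the two lie 1.7 kcal/mol apart, and the ethoxycarbonyl member has the lower barrier.

The ethoxycarbonyl member's barrier moves by -0.8 kcal/mol from B3LYP/def2-SVP to B3LYP-D3(BJ)/def2-SVP, the ethyl member's by -1.5 kcal/mol; the ethyl member's barrier less the ethoxycarbonyl member's makes a gap of +2.4 kcal/mol before the change and of +1.7 kcal/mol after, a move of 0.7 kcal/mol.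

Among 320 counted pairs that 264 reactions of the class form, a single barrier moves by a median of 1.0 kcal/mol, the gap of a pair by a median of 0.3 kcal/mol, signs left aside; eight of ten gaps stay within 0.6 kcal/mol; counted over the 129 pairs whose gap is called at B3LYP/def2-SVP: the same order at B3LYP-D3(BJ)/def2-SVP in 110, the other order in none, too close to call in 19; this pair is one of those counted.

As for a further pair of this class, the gap at B3LYP-D3(BJ)/def2-SVP is usually found within 0.6 kcal/mol of the gap at B3LYP/def2-SVP; a barrier by itself moves by 1.0 kcal/mol in the median, at least twice as far as a gap (0.3 kcal/mol); the 0.6 kcal/mol comes from the spread of the gaps' moves and says nothing of the error of either level.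

This pair's own move of the gap, 0.7 kcal/mol, lies beyond the 0.6 kcal/mol that covers eight cases of ten; the order of the two holds, with the ethoxycarbonyl member the lower at B3LYP/def2-SVP as at B3LYP-D3(BJ)/def2-SVP.

How often such an estimate holds was counted on some computed cases of the class; for further cases it may hold less often.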